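Question: in `C[N:1](C)[CH3:4].CC(C)(O)[CH:5]=[CH2:6]>>CC(C)(O)[CH:5]([CH2:6][N:1](C)C)[CH3:4]`, which bonds change between the labelled atoms, and how far and which way is the barrier of this step corrected between two kinds of energy?

The ring in which the bonds change at the saddle point has four atoms, C4, N1, C6 and C5, each joined to the next and C5 to C4. What changes in this step is this: a carbon-carbon bond forms, a carbon-nitrogen bond forms, a carbon-nitrogen bond breaks and a carbon-carbon double bond becomes a single bond; the class of this step holds steps that start from two molecules, taken from a public data set and computed anew, that share one pattern of such changes with it. In the steps of one class the same bonds change and the same ones share an atom; the members have at most 10 non-hydrogen atoms.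

The first molecule is trimethylamine. Its nitrogen, N1, bears three methyl groups, and C4 is the carbon of one of them, with three hydrogens and N1 as its only neighbours. The second molecule is a tertiary alcohol with a vinyl group. In that group C5 carries one hydrogen and is bonded to a carbon that has no hydrogen and holds the hydroxyl group and two methyl groups. C6 is the methylene end of the double bond, with two hydrogens and C5 as its only carbon neighbour. Both molecules are drawn neutral. The amine brings C4-N1 to the reacting atoms, and the alcohol brings the double bond C5-C6.

Four bonds change. C4-N1 breaks. C5-C4 forms, joining the methyl carbon to the substituted end of the double bond. C6-N1 forms, joining the nitrogen to the methylene end. C5-C6 drops to a single bond.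

In the product, C5 bears the methyl group C4, its one hydrogen, C6 and the carbon with the hydroxyl group. C6 is a methylene group between C5 and N1, and N1 bears C6 and two methyl groups, a tertiary amine again.

In this class two molecules meet at the saddle point; its barriers here are measured from the separated molecules, at B3LYP-D3(BJ)/def2-SVP, on that level's own geometries and harmonic frequencies, each gas ideal at 1 atm, 298.15 K. To reach a free energy of activation the electronic barrier is corrected for zero-point energy, for thermal enthalpy and, through minus the temperature times its change, for entropy. In electronic energy the barrier is 70.5 kcal/mol, in free energy 82.6 kcal/mol: this step's correction comes to +12.1 kcal/mol. Two molecules become one unit at the saddle point, so free motion turns into vibration: the entropy term alone comes to +12.6 kcal/mol. 210 steps of the class are counted: their median correction is +14.1 kcal/mol, and four of five run from +12.6 kcal/mol to +15.5 kcal/mol; this step's correction lies under that range. A margin of 1.5 kcal/mol around the electronic barrier plus 14.1 kcal/mol took in at least four in five of these steps: keep it for a further step. Applied here the rule yields 84.6 kcal/mol, the calculation 82.6 kcal/mol; that leaves 2.0 kcal/mol, which is outside the margin.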